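`[c:4]1([NH:3]Cc2ccccc2)[c:2]([n:6]c2n1cc(C)cc2)-[c:1]1[cH:9]ccc[c:7]1[CH3:8]`

Every bond stays in place across this step, and the fused pair of rings, the benzylamino group on C4 and the methyl group on C7 all travel through it unchanged. The molecule is `[c:4]1([NH:3]Cc2ccccc2)[c:2]([n:6]c2n1cc(C)cc2)-[c:1]1[cH:9]ccc[c:7]1[CH3:8]`. The moving part is the bond C1-C2, which joins the methyl-bearing benzene ring to the five-membered ring of the fused system. The step is a biaryl-type turn through the plane. Around C1-C2, C9 bears a hydrogen, C7 bears a methyl group, N6 is bare and C4 bears a nitrogen substituent. Both geometries and energies rest on a neural network potential named OrbMol v2.

The forecaster, given only the drawing and the motion, reasoned that neither ortho position could rest comfortably in the plane at the start, with the methyl group crowding whichever neighbour it faced and the amino nitrogen on C4 pressing on the ortho position beside it, and settled on a clearly twisted minimum. H3 was thought likely to lean toward the face of the methyl-bearing ring, a weak attraction to the pi cloud that favoured a large twist. For the flat form the forecaster picked the easier pairing, with the methyl group passing the small nitrogen N6, whose lone pair its hydrogens, H8 among them, could meet with only mild repulsion, while H9 on C9 passed the amino group on C4. That second contact looked the tighter one, yet the amine could pyramidalise and swing its benzyl group away, and the bond between the rings could bend and stretch a little. Flattening also won back conjugation between the rings, which offset part of the strain, though it gave up the contact between H3 and the ring face. The forecaster therefore committed to a modest barrier, well below that of a biaryl hindered at both ortho positions.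

Here is what the calculation gave, with the geometry first. At the outset the twist of one ring against the other is about 50°, at the top 1°, at the finish about 65°. For the twist at the start the guess, 50°, equals what was computed. At the top C7 faces N6 and C9 faces C4. A second flat form, C7 beside C4, was left out. The dihedral angle C7-C1-C2-C4 is 179° at the top. Two contacts deserve your attention on this path: H8 is one of the methyl hydrogens, H9 sits on C9, and H3 sits on the amino nitrogen attached to C4. At the top, where C7 meets N6, H8···N6 is down to 2.53 Å. At the top, where C9 meets C4, H9···H3 is down to 1.92 Å. The potential approximates ωB97M-V/def2-TZVPD. Now for the bond itself and the angle beside it. C1-C2 passes from 1.47 Å at the outset to 1.48 Å at the top and to 1.48 Å at the finish. At the outset the angle C1-C2-N6 is 123°, at the top 121°, at the finish 122°. The energies come last, and they complete the picture of this turn. Counting starts at the first minimum, in gas-phase electronic energy. The second minimum sits 1.8 kcal/mol above the first. The full turn calls for a climb of 5.5 kcal/mol to the saddle point. A single initial conformer stands behind the barrier. The profile also holds a barrier of 3.7 kcal/mol for the way back. The forecast of 4.0 kcal/mol for the barrier was 1.5 kcal/mol too low.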